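I start with what is drawn. The reactant is `N#CC#[C:9][C:6](=[O:1])[NH2:8]`. C6 is a carbonyl carbon. It carries the oxygen O1 by a double bond, the amino nitrogen N8, and the alkyne carbon C9. Beyond C9 the chain goes on through the second alkyne carbon to a cyano group. The product is `N#CC#[C:9][O+:1]=[C-:6][NH2:8]`. There C9 sits on O1, O1 bears a formal positive charge, and C6 bears a formal negative charge and keeps only two neighbours, O1 and N8.

Now the bookkeeping. O1-C9 forms. C6-C9 breaks. The alkynyl group moves from carbon to the neighbouring oxygen. C6, O1 and C9 make a ring of three atoms at the transition state, and N8 stands outside that ring.

What would one expect with no numbers at hand? The forecaster pictured a single migration through one transition state, with C9 bridging C6 and O1 and no hidden intermediate expected. The forecaster reasoned that the product should lie well above the reactant, since a carbonyl double bond is given up and a divalent carbon is made. It reasoned that the transition state should therefore look like the product and be late. The forecaster thought that the migrating carbon would detach from C6 before it has settled onto O1. For the barrier it expected a very large value, softened somewhat by the amino group on C6.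

Now I walk the path. Two conventions before anything else. For energies: unless something else is named, an energy here is an electronic energy at B3LYP-D3(BJ)/def2-SVP in the gas phase, and a barrier is counted from the minimum at the reactant end of the path. For bonding: the bond orders are of Wiberg's kind, in the IAO basis.

I go straight to the top and look at the three-atom ring there, at both bonds to C9. In the calculation, at 47% of the stretch of the path in which the bonds change the electronic energy at B3LYP-D3(BJ)/def2-SVP in the gas phase is 84.4 kcal/mol above the minimum at the reactant end of the path, with O1-C9 at 1.41 Å (bond order 0.83), C6-C9 at 1.61 Å (0.65). Where is the saddle point on this stretch? The transition state lies at 47% of the stretch of the path in which the bonds change. On its position: the blind forecast that the transition state would be late does not hold: judged by how far the bond changes have come, the transition state is central.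

Which of the two bonds to C9 has come further there? I commit to the computed bond orders: at the transition state, C6-C9 is less advanced than O1-C9. The halfway marks give each bond its place on the path. O1-C9 reaches half of its change at 28% of the stretch of the path in which the bonds change. C6-C9 reaches half of its change at 57% of that stretch. As for the sequence, the blind forecast that C6-C9 would change before O1-C9 along the path does not hold: along the path C6-C9 lags behind O1-C9.

Next I look at the product end of the stretch. What is left between C6 and C9, and what does O1 hold? The optimised path says that at 99% of the stretch of the path in which the bonds change the electronic energy at B3LYP-D3(BJ)/def2-SVP in the gas phase is 68.9 kcal/mol above the minimum at the reactant end of the path, with O1-C9 at 1.30 Å (bond order 1.13), C6-C9 at 2.04 Å (0.08).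

Is there any stop between these points? The blind forecast that the path would run in one stage holds: the path runs in one stage.

That leaves the height. The path's own top gives a barrier in electronic energy above the minimum at the reactant end of the path at B3LYP-D3(BJ)/def2-SVP in the gas phase that comes to 84.4 kcal/mol. A second level on the same geometry gives a barrier in electronic energy above the minimum at the reactant end of the path at ωB97M-V/def2-TZVP//B3LYP-D3(BJ)/def2-SVP in the gas phase that comes to 86.5 kcal/mol. Regarding the height, the blind forecast of 72.0 kcal/mol for the barrier in electronic energy above the minimum at the reactant end of the path at B3LYP-D3(BJ)/def2-SVP in the gas phase came out 12.4 kcal/mol too low.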